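`CC(C)(c1cccc(Cl)c1)[C:5]#[CH:6].C[S:7][OH:9]>>CC(C)(c1cccc(Cl)c1)[C:5](=[CH2:6])[S@@:7](C)=[O:9]`

`COC(C)(C)[C:5]#[CH:6].C[S:7][OH:9]>>COC(C)(C)[C:5](=[CH2:6])[S@@:7](C)=[O:9]`

The pair shown is made of two reactions of a single class: each time, from left to right as drawn, a syn addition of a sulfenic acid to an alkyne over five centres, giving the vinyl sulfoxide.

The two structures differ at one place: the 3-chlorophenyl member carries a 3-chlorophenyl group where the methoxy member carries a methoxy group. On the left-hand side of each reaction stand two molecules. One is a terminal alkyne, with C5 as its inner alkyne carbon and C6 as the end that bears a hydrogen. The other is the sulfenic acid, whose sulfur S7 bears a methyl group and O9, with H9 on O9. On the right-hand side stands one molecule, the vinyl sulfoxide, in which C6 is a methylene end that includes H9. The right-hand side has two bonds that the left-hand side lacks, C5-S7 and C6-H9, and O9-H9 is gone. C6-C5 is drawn triple on the left and double on the right, and the sulfur-oxygen bond is drawn single on the left and double on the right. The changed group is attached through a ring carbon in the 3-chlorophenyl member and through the methoxy oxygen in the methoxy member. In both members it stands on the carbon that is bonded to C5 and also carries two methyl groups. It is thus on no atom whose bonds change, but on a neighbour of one, on the left-hand side and on the right-hand side alike.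

Structures are not part of the comparison: reactants and products are those of B3LYP-D3(BJ)/def2-SVP, and so are the harmonic frequencies; what is compared throughout is the reaction energy at B3LYP-D3(BJ)/def2-SVP in the gas phase; right-hand side less left-hand side, taken between the separate, relaxed molecules of the two sides: that is either member's reaction energy; a difference of 1.0 kcal/mol or less is too close to call; above that, the lower reaction energy is the more negative or less positive one; the conditions behind a free energy are an ideal gas at 1 atm for each molecule, and 298.15 K; both reactions join two molecules into one; the entropy lost with the free motion of two molecules enters only the free energy, with a plus sign.

The 3-chlorophenyl member's reaction energy in electronic energy amounts to -27.6 kcal/mol, the methoxy member's to -28.5 kcal/mol; with a difference of 0.9 kcal/mol no lower member is named.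

The reaction energies in free energy are -10.7 kcal/mol (the 3-chlorophenyl member) and -12.0 kcal/mol (the methoxy member): a difference of 1.3 kcal/mol, and the methoxy member lies lower.

The methoxy member's reaction energy less the 3-chlorophenyl member's equals the energy of an exchange on paper, in which the methoxy member's reaction runs forwards and the 3-chlorophenyl member's backwards.

The 3-chlorophenyl member's reaction energy shifts by +16.9 kcal/mol between electronic energy and free energy; the methoxy member's shifts by +16.5 kcal/mol; the difference was -0.9 kcal/mol and becomes -1.3 kcal/mol: a change of 0.4 kcal/mol.

The count for this class covers 279 pairs built from 200 reactions: the median sizes are 14.5 kcal/mol for the shift of a reaction energy and 0.4 kcal/mol for the change of a difference; in eight pairs out of ten the change stays at 0.7 kcal/mol or less; of 191 pairs with a lower member in electronic energy, that member is still the lower in free energy in 178, the other one in none, and the call is too close in 13; the pairs counted for the class include this pair.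

If a further pair from the class is to be judged, take the difference as it stands in electronic energy and use that value in free energy: eight pairs out of ten stay within 0.7 kcal/mol; the lower member stays the lower in 178 of 191 pairs that can be ranked; for a single reaction energy the median shift is 14.5 kcal/mol: at least twice a difference's 0.4 kcal/mol; what is measured is the change of the kind of energy, not the error of the harmonic treatment.

For this pair the rule is off by 0.4 kcal/mol, a miss within the 0.7 kcal/mol that covers eight pairs in ten; the call is too close in electronic energy; in free energy the lower reaction energy belongs to the methoxy member.

How often such an estimate holds was counted on some computed cases of the class; for further cases it may hold less often.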